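Student: How close can somebody come to the transition state of this rearrangement with nothing to go on except the drawn structures?

Tutor: Let us begin with what the forecaster had before it. It saw the reactant `CC(C)(C)O[C:6]([O:5][CH2:8][CH:2]=[CH2:9])=[CH2:4]` and the product `CC(C)(C)O[C:6](=[O:5])[CH2:4][CH2:9][CH:2]=[CH2:8]`, the list of bonds that change, the level of theory, the medium and the question. It saw no energy, no distance and no bond order from the calculation. You can read the same things off the drawing yourself. O5 links C6 to the methylene carbon C8. C6 carries the tert-butoxy group and a double bond to the methylene carbon C4. On the other side, C8 is joined to C2, and C2 is doubly bonded to the terminal carbon C9. In the step C4-C9 forms and O5-C8 breaks. C6-O5 rises to a double bond, and so does C8-C2. C4-C6 drops to a single bond, and C2-C9 does likewise. The reacting atoms C4, C6, O5, C8, C2 and C9 form a ring of six atoms at the transition state, and the shape asked about is the boat.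

From there the forecaster reasoned toward a barrier. It thought that the boat arrangement should cost something extra compared with a chair. It also reasoned that the tert-butoxy group on C6 would push electron density toward C4 and make the shift easier than in an unsubstituted skeleton of the same kind. Weighing the two, it guessed a barrier somewhat above what it expected for a chair path.

For the geometry, the forecaster pictured a transition state in which breaking would run somewhat ahead of making in terms of distance. It expected the new carbon-carbon contact to be still long, and it expected the carbon-oxygen bond to be stretched but not gone. On position, the forecaster reasoned that the new carbonyl group should make the reaction strongly exothermic. With the forming bond still long as well, it concluded that the saddle point should lie early on the path.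

Now to what the calculation delivers, taking the geometry as the starting point. For the forming bond, the optimised saddle point has a C4-C9 distance of 2.53 Å at the transition state. On that distance, the forecast of 2.20 Å for C4-C9 came out 0.33 Å too short. The breaking bond starts from an O5-C8 distance of 1.42 Å at the reactant end of the path, and the saddle point shows an O5-C8 distance of 1.88 Å at the transition state. The forecast of 1.95 Å for O5-C8 came out 0.07 Å too long, which counts as a hit.

Distances are one measure of progress; bond orders are another. A word on terms is needed here: by bond order is meant the Wiberg bond order in the IAO basis, by charge the IAO charge. The two bonds that are made and broken show a bond order of 0.24 for C4-C9 at the transition state and a bond order of 0.47 for O5-C8. Expressed as progress, C4-C9 has covered 25% of the way to its product bond order, while O5-C8 has covered 50% of the way to its product bond order. For the pair, the two forming and breaking bonds have made 37% of their change in bond order on average. Where the saddle point sits on the path is then the question: the blind forecast that the transition state would be early holds: the saddle point is early.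

The energy remains. The convention comes before any value: the level is B3LYP-D3(BJ)/def2-SVP in the gas phase and the energies are given in electronic energy, unless something else is named; a barrier is counted from the minimum at the reactant end of the path. Between the two ends of the path the computed structures give a -37.0 kcal/mol reaction energy in electronic energy between the minima at the two ends of the path at B3LYP-D3(BJ)/def2-SVP in the gas phase. Single points at another functional on the same geometries yield a barrier of 27.8 kcal/mol in electronic energy above the minimum at the reactant end of the path at M06-2X/def2-TZVP//B3LYP-D3(BJ)/def2-SVP in the gas phase. At the level of the geometries themselves, the climb comes out as a barrier of 21.6 kcal/mol in electronic energy above the minimum at the reactant end of the path at B3LYP-D3(BJ)/def2-SVP in the gas phase. As to the height, the blind forecast of 26.0 kcal/mol for the barrier in electronic energy above the minimum at the reactant end of the path at B3LYP-D3(BJ)/def2-SVP in the gas phase came out 4.4 kcal/mol too high.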